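Look at the reactant `C=[C:2](/[C:9](O)=[CH:7]\N)[CH2:6][NH2:5]` and see what sits where. C2 carries a methylene group by a double bond, the C6 methylene with its amino nitrogen N5, and C9. C9 bears a hydroxyl group and is doubly bonded to C7, and C7 bears an amino group of its own. H5 sits on N5.

Which bonds have to change? Set the reactant beside the products `[NH:5]=[CH2:6]` and `C=[C:2]=[C:9](O)[CH2:7]N`. C7-H5 forms. N5-H5 breaks, and C6-C2 breaks. C6-N5 rises to a double bond, C9-C2 rises to a double bond, and C9-C7 drops to a single bond. The reacting atoms H5, N5, C6, C2, C9 and C7 form a ring of six atoms at the transition state.

What would you expect with the structures alone? The forecaster reasoned that both products are high in energy and that the conjugation of the reactant is lost. It reasoned that the transition state should therefore be late, with the carbon-carbon bond stretched substantially. The hydrogen was expected to sit a little beyond the middle of its transfer. For the barrier, the forecaster thought that forcing C2 toward a linear carbon inside the ring should add to the cost. It reasoned that C7 should accept a proton readily, which should take some of that cost back. The forecaster judged the two breaking bonds to be close, and it expected the hydrogen transfer to be slightly more advanced.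

Bond orders (Wiberg, IAO basis) and IAO charges are ours, at B3LYP-D3(BJ)/def2-SVP on the geometries of the RGD1 data set. The saddle point and the energies are that set's own: electronic energies at B3LYP-D3/TZVP in the gas phase, each side as the set optimised it, each molecule on its own. The set assigned the saddle point to this reaction with a trained classifier, and it reports no path followed from it at a DFT level.

How long are the three bonds at the saddle point? The optimised structure has 1.27 Å for C7-H5 and 1.45 Å for N5-H5 and 2.04 Å for C6-C2 at the transition state. On the bond from nitrogen to hydrogen, the forecast of 1.38 Å for N5-H5 was 0.07 Å too short, which counts as a hit. The forecast of 2.10 Å for C6-C2 was 0.06 Å too long, which counts as a hit.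

How far has each bond come? In bond order, C7-H5 has made 59% of its change in bond order, N5-H5 has made 62% of its change in bond order, and C6-C2 has made 54% of its change in bond order. As to the two breaking bonds side by side, the blind forecast that N5-H5 would be further along than C6-C2 at the transition state has the numbers leaning in its favour: they put N5-H5 ahead, though not by enough on every measure for a firm call. Which side does the saddle point look like? By these shares the transition state is central.

How high is the climb? The calculation finds a barrier of 62.6 kcal/mol above the reactant. For that height, the blind forecast of 62.0 kcal/mol for the barrier was 0.6 kcal/mol too low, which counts as a hit. Comparing the two sides yields a reaction energy that comes to 39.0 kcal/mol. For the way back you have a reverse barrier of 23.6 kcal/mol above the separate products.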